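The reactant `C[C:5]1=[CH:8][CH:1]1[N:6](O)O` is a three-membered ring with one double bond. C5 carries the methyl group and is doubly bonded to C8, which bears a hydrogen. C1 is the saturated ring carbon, and on it sits N6, a nitrogen that holds two hydroxy groups. In the product `C[C:5]1([N:6](O)O)[CH:8]=[CH:1]1` the same nitrogen stands on C5, next to the methyl group, and C5 has become the saturated ring carbon.

Which bonds have to change? The labelled reaction is `C[C:5]1=[CH:8][CH:1]1[N:6](O)O>>C[C:5]1([N:6](O)O)[CH:8]=[CH:1]1`. C1-N6 breaks. N6-C5 forms. C5-C8 drops to a single bond, and C1-C8 rises to a double bond. The nitrogen group moves from one ring carbon to its neighbour, and the double bond moves round the ring.

What would one expect from the structures alone? The forecaster pictured a bridged arrangement with the nitrogen partly bonded to both carbons. It reasoned that the lone pair on nitrogen could support such a bridge, but that the two hydroxy groups would weaken this support. The forecaster argued that the methyl group should make C5 a reasonable place for the nitrogen to arrive. The forecaster judged that the shift of a heteroatom across this small ring, lacking strong help from the lone pair, should be costly. The forecaster thought that the step looks like a symmetric exchange of one carbon-nitrogen bond for another. It reasoned that the two bonds should therefore change together, that the transition state should be central, and that the path should run in one stage.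

Two conventions are needed for what comes next. For the energies, the level is B3LYP-D3(BJ)/def2-SVP in the gas phase and the energies are given in electronic energy, unless something else is named; a barrier is counted from the minimum at the reactant end of the path. For the bonds, bond orders are Wiberg bond orders in the IAO basis and charges are IAO charges.

Where do the atoms stand near the reactant end? The things to look at are the distance from N6 to each of the two carbons and the energy: at 3% of the stretch of the path in which the bonds change the electronic energy at B3LYP-D3(BJ)/def2-SVP in the gas phase is 26.2 kcal/mol above the minimum at the reactant end of the path, with N6-C5 at 2.28 Å (bond order 0.05), C1-N6 at 1.58 Å (0.87).

Where is the top of the path? In the calculation, the transition state lies at 48% of the stretch of the path in which the bonds change. As to its position, the blind forecast that the transition state would be central holds: judged by how far the bond changes have come, the transition state is central.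

How high is that top? The path's own summit gives a barrier in electronic energy above the minimum at the reactant end of the path at B3LYP-D3(BJ)/def2-SVP in the gas phase that comes to 59.1 kcal/mol. A single-point energy on the same geometries yields a barrier in electronic energy above the minimum at the reactant end of the path at ωB97M-V/def2-TZVP//B3LYP-D3(BJ)/def2-SVP in the gas phase that comes to 63.3 kcal/mol. On the height, the blind forecast of 39.0 kcal/mol for the barrier in electronic energy above the minimum at the reactant end of the path at B3LYP-D3(BJ)/def2-SVP in the gas phase came out 20.1 kcal/mol too low.

Does the path pause anywhere between its two ends? The blind forecast that the path would run in one stage holds: the path has a single stage.

How do the two carbon-nitrogen bonds share the path? C1-N6 reaches half of its change at 40% of the stretch of the path in which the bonds change. N6-C5 reaches half of its change at 57% of that stretch. For the sequence of the two, the blind forecast that the two bonds would change together along the path has the numbers leaning against it: they put the breaking of C1-N6 ahead, though not by enough on every measure for a firm call.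

What remains is the product end, where the same two distances and the energy are to be looked at again: at 96% of the stretch of the path in which the bonds change the electronic energy at B3LYP-D3(BJ)/def2-SVP in the gas phase is 25.7 kcal/mol above the minimum at the reactant end of the path, with N6-C5 at 1.59 Å (bond order 0.87), C1-N6 at 2.33 Å (0.06).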